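Look at the two molecules you have on the board, `C[C:6](=O)[CH:4]1C[C:1](C)=[N:3][O:5]1` and `C[C:6](=O)[C:4]1(C)C[C:1](C)=[N:3][O:5]1`. What sits on the atoms that matter? C4 carries the ring oxygen O5, the ring methylene and an acetyl group, whose carbonyl carbon is C6. C1, on the other side of that methylene, carries a methyl group and a double bond to N3. The two molecules differ in one place only: the fourth group on C4 is a hydrogen in one member and a methyl group in the other. Now write out the step, here for the hydrogen member: `C[C:6](=O)[CH:4]1C[C:1](C)=[N:3][O:5]1>>C[C:6](=O)[C@@:1]1(C)C[CH-:4][O+:5]=[N:3]1`. You can see that C6-C1 forms and C4-C6 breaks, and the product carries a negative formal charge on C4 and a positive one on O5. The varied group stands on an atom that loses a bond.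

What would you expect from the drawings alone? A methyl group on C4 should be a mild electron donor, and it would then slightly destabilize the negative charge building there as C4-C6 loosens. The forecaster reasoned that this penalty would raise the methyl barrier a little. Against that, the acetyl group would start out pressed against the methyl group on a quaternary C4. The forecaster argued that stretching C4-C6 would release this pressure and that the barrier would shrink. It concluded that the methyl member should have the lower barrier and guessed a size for the gap.

Time for energies. Barriers are counted from the minimum at the reactant end of the path; unless something else is named they are given in electronic energy, in the gas phase, at ωB97M-V/def2-TZVP//B3LYP-D3(BJ)/def2-SVP. First the direction of the effect: the blind forecast that the methyl member would have the lower barrier holds: the barrier in electronic energy above the minimum at the reactant end of the path at ωB97M-V/def2-TZVP//B3LYP-D3(BJ)/def2-SVP in the gas phase for the hydrogen member, 66.3 kcal/mol, is higher than that for the methyl member, 64.2 kcal/mol. The blind forecast of 2.0 kcal/mol for the gap by which the methyl member would lie below the other, both barriers taken in electronic energy above the minimum at the reactant end of the path at ωB97M-V/def2-TZVP//B3LYP-D3(BJ)/def2-SVP in the gas phase, came out 0.1 kcal/mol too small, which counts as a hit. Going from the hydrogen member to the methyl member, the barrier in electronic energy above the minimum at the reactant end of the path at ωB97M-V/def2-TZVP//B3LYP-D3(BJ)/def2-SVP in the gas phase of the methyl member lies 2.1 kcal/mol below that of the hydrogen member.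

What do the two transition states look like? By bond order is meant the Wiberg bond order in the IAO basis, by charge the IAO charge, at B3LYP-D3(BJ)/def2-SVP. The two members are about the same in the mean share of their change in bond order that the two forming and breaking bonds have made, the charge on C6, the charge on C1 and the synchronicity, all at the transition state. And C4 itself, the atom that carries the change? The charge on C4 at the transition state of the hydrogen member, -0.03 e, is more negative than that at the transition state of the methyl member, 0.15 e. Where on the path do you find the saddle points? The transition state is late in both members. And where does the step end? The reaction energy in electronic energy between the minima at the two ends of the path at ωB97M-V/def2-TZVP//B3LYP-D3(BJ)/def2-SVP in the gas phase for the hydrogen member, 51.4 kcal/mol, is higher than that for the methyl member, 48.0 kcal/mol.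

Finally, you can look at the method behind the geometries and judge for yourself. The hydrogen member has a barrier of 61.7 kcal/mol in electronic energy above the minimum at the reactant end of the path at B3LYP-D3(BJ)/def2-SVP in the gas phase for the hydrogen member. The methyl member has a barrier of 58.9 kcal/mol in electronic energy above the minimum at the reactant end of the path at B3LYP-D3(BJ)/def2-SVP in the gas phase for the methyl member.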